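`C[C@H:6]1[CH2:2][NH:1][C@@H:8]1N`

Bonds to track, by label: C6-C2, C8-N1, C8-C6 and C2-N1, all in `C[C@H:6]1[CH2:2][NH:1][C@@H:8]1N>>C/[CH:6]=[CH:8]/N.[NH:1]=[CH2:2]`. Steps of two public data sets, computed anew, with the same pattern of forming, breaking and order-changing bonds between the same elements make up its class.

Start with the reactant, `C[C@H:6]1[CH2:2][NH:1][C@@H:8]1N`: one neutral molecule built on a saturated four-membered ring. The ring runs N1, C2, C6, C8 and back to N1, and each of these atoms takes part in the step. N1 is a ring nitrogen with one hydrogen. C2 is a methylene carbon bonded to N1 and C6. C6 carries a methyl group and one hydrogen. C8 carries an amino group and one hydrogen, and is bonded to two nitrogens: N1 in the ring and the amino nitrogen outside it. C6 and C8 are both drawn as stereocentres.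

Two bonds break: C6-C2 and C8-N1. They lie on opposite sides of the ring and share no atom. The ring opens into two fragments, one holding C2 and N1, the other holding C6 and C8, and one molecule becomes two. Every hydrogen stays on the atom it starts on, and the methyl and amino groups stay on their carbons. No formal charge appears on either side of the reaction as drawn.

C2-N1 rises to a double bond, and that gives the imine `[CH2:2]=[NH:1]`, with a methylene end at C2 and one hydrogen on N1. C8-C6 rises to a double bond, and that gives the enamine `C/[CH:6]=[CH:8]/N`, with the methyl group on C6 and the amino group on C8 drawn trans across the new double bond.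

On geometries from B3LYP-D3(BJ)/def2-SVP throughout: electronic energies in the gas phase, with barriers from the minimum at the reactant end of the path.

The barrier of this step: 65.1 kcal/mol at M06-2X/def2-TZVP; 65.4 kcal/mol at ωB97M-V/def2-TZVP; the move, +0.3 kcal/mol. Among the 85 steps of its class computed alike the median move is +0.6 kcal/mol; between -0.3 kcal/mol and +1.7 kcal/mol lie eight of ten: this step lies inside that span. Add the class's median to a barrier at M06-2X/def2-TZVP: in eight of ten or more of these steps the sum lay within 1.1 kcal/mol of the barrier at ωB97M-V/def2-TZVP; on a next step of the class allow for as much. For this step the sum is 65.7 kcal/mol and the barrier at ωB97M-V/def2-TZVP 65.4 kcal/mol: 0.3 kcal/mol apart, within the allowance; taken as it is, the barrier at M06-2X/def2-TZVP misses that at ωB97M-V/def2-TZVP by 0.3 kcal/mol; this step is one of the 85 steps counted.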